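Read the drawing for the groups on and next to the reacting atoms: `C/[C:5](O)=[C:6](\N)[O:4][CH:9]=O>>C[C:5](O)([CH:9]=O)[C:6](N)=[O:4]`. In this step, as in every member of its class, a carbon-carbon bond forms, a carbon-oxygen bond breaks, a carbon-oxygen single bond becomes a double bond and a carbon-carbon double bond becomes a single bond; the members are steps that start from one molecule, all from a public data set and recomputed here. For the class it counts which bonds change and which of them share an atom, nothing else in the molecule; no member has more than 10 non-hydrogen atoms.

C5 carries a methyl group and a hydroxyl group, and a double bond joins it to C6. C6 carries an amino group and O4. O4 is the single-bonded oxygen of a formate ester: its other neighbour is C9, which bears one hydrogen and a doubly bonded oxygen. The four reacting atoms lie in a row along the chain of the reactant: C5, C6, O4, C9, with C5 and C9 at the two ends. C5-C9 forms between those ends, and C9-O4 breaks. C6-O4 rises to a double bond, and C6-C5 drops to a single bond. At the saddle point C5, C6, O4 and C9 form a ring of four atoms. In the product `C[C:5](O)([CH:9]=O)[C:6](N)=[O:4]`, C5 is a carbon with four non-hydrogen neighbours, now bearing a formyl group, and C6 is the carbon of a primary amide. The aldehyde at C9 and the amide at C6 both sit on C5.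

Barriers from the minimum at the reactant end of the path, in electronic energy, in the gas phase, on geometries optimised at B3LYP-D3(BJ)/def2-SVP. 38.4 kcal/mol at B3LYP-D3(BJ)/def2-SVP, 39.4 kcal/mol at ωB97M-V/def2-TZVP: this step's barrier moves by +1.0 kcal/mol between the two. Over 82 steps of the class, computed alike, that change has a median of +1.4 kcal/mol; its middle eight tenths run from -0.2 kcal/mol to +2.8 kcal/mol: this step lies inside that span. A median move of +1.4 kcal/mol is less than the scatter around it: the allowance counts for more than the median; what carries over to a next step computed alike is the barrier at B3LYP-D3(BJ)/def2-SVP plus the class's median, with an allowance of 1.6 kcal/mol, as an estimate of the barrier at ωB97M-V/def2-TZVP: eight of ten or more of the counted steps lay inside. This step's own barriers, 38.4 kcal/mol at B3LYP-D3(BJ)/def2-SVP and 39.4 kcal/mol at ωB97M-V/def2-TZVP, differ by 1.0 kcal/mol; once the median is added the distance is 0.4 kcal/mol (the sum: 39.8 kcal/mol): within the allowance. This step is one of the 82 steps counted.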